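Let us begin with what the forecaster has in front of it: the two structures, the bonds that change, the level, the medium and the question asked. What it lacks is any number from the calculation. We put the same drawing on the board: `Brc1ccc(-[c:11]2[n:1][n:8][cH:10][n:2][n:3]2)cc1.C[C:4]#[CH:5]>>C[C:4]1=[CH:5][C@:11]2(c3ccc(Br)cc3)[N:1]=[N:8][C@H:10]1[N:2]=[N:3]2`.

The step drawn here, read from left to right, is a Diels-Alder reaction of an azine with an alkyne.

To name the players, partner A is `Brc1ccc(-[c:11]2[n:1][n:8][cH:10][n:2][n:3]2)cc1`, which bears N1, N2, N3, N8, C10 and C11, and partner B is `[CH:5]#[C:4]C`, which bears C4 and C5. We read the ring of partner A atom by atom. It has six members, four nitrogens and the two carbons C10 and C11, and each of those carbons sits between two nitrogens. C11 bears the bromophenyl group, and C10 bears a hydrogen. In partner B the methyl group stands on C4, and C5 is the terminal carbon with its hydrogen. Two bonds form, C11-C5 and C10-C4, and the product is bicyclic. In that drawn product N1-N8 and N3-N2 are double bonds, and C5-C4 is a double bond too.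

Now we follow the forecaster's reasoning, one step at a time. The forecaster reasoned that the four ring nitrogens would make partner A strongly electron-accepting. It reasoned that a single aryl group would keep the ring quite reactive. The forecaster thought that an alkyne would be a stiffer partner than an alkene. The forecaster judged that this stiffness should push the barrier up. On the forming bonds, the forecaster reasoned that the unsubstituted carbon C10 should be the more electrophilic ring end. It expected the C10-C4 distance to be slightly shorter than C11-C5. It also reasoned that the more nucleophilic terminal carbon C5 should partly offset that difference. The forecaster reasoned that a strongly downhill step should have an early transition state with long forming bonds.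

We turn to the calculation and look at the saddle point. It carries a single imaginary frequency of 493i cm-1, and the path has a single stage.

We start at the aryl-bearing end of the ring, where the optimised structure has C11-C5 at 2.17 Å at the transition state. The forecast of 2.31 Å for C11-C5 is 0.14 Å longer than the calculated value and counts as a hit.

At the opposite end of the ring the structure has C10-C4 at 2.13 Å. The forecast of 2.24 Å for C10-C4 is 0.11 Å longer than the calculated value and counts as a hit.

For scale, we can write beside these C11-C5 at 1.50 Å at the product end of the path and C10-C4 at 1.50 Å.

How far have the bonds come at the saddle point? By bond order is meant the Wiberg bond order in the IAO basis, by charge the IAO charge. The forming pair stands at C11-C5 with a bond order of 0.33 at the transition state and C10-C4 with a bond order of 0.34. Within the two partners we read N3-N2 with a bond order of 1.61, N1-N8 with a bond order of 1.61 and C5-C4 with a bond order of 2.45. C11-C5 has made 32% of its change in bond order, and C10-C4 has made 34% of its change in bond order. On average the two forming bonds stand at 33% of their change in bond order. The blind forecast that the transition state would be early holds: this is an early transition state.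

What about electrons moving between the partners? Here partner B has given up 0.12 e of charge at the transition state, and partner A has taken up 0.12 e of charge at the transition state.

That leaves the energies, which we have kept for the end of the board. Unless something else is named, barriers are counted from the separated molecules and given in electronic energy, in the gas phase, at B3LYP-D3(BJ)/def2-SVP. On the orbitals, the gap from the HOMO of partner B to the LUMO of partner A, 4.2 eV, is smaller than the gap from the HOMO of partner A to the LUMO of partner B, 7.9 eV. Across the two sides of the drawn step the calculation has a -34.4 kcal/mol reaction energy in electronic energy between the separate, relaxed molecules of the two sides at B3LYP-D3(BJ)/def2-SVP in the gas phase.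

At the saddle point we split the cost between the partners: the electronic distortion energy of partner B at B3LYP-D3(BJ)/def2-SVP in the gas phase, 11.9 kcal/mol, is smaller than that of partner A, 19.6 kcal/mol. The 19.6 kcal/mol of electronic energy to distort partner A, the 11.9 kcal/mol of electronic energy to distort partner B and the electronic interaction energy of -16.8 kcal/mol between them add up to the barrier of 14.7 kcal/mol in electronic energy above the separated molecules at B3LYP-D3(BJ)/def2-SVP in the gas phase. The blind forecast of 21.0 kcal/mol for the barrier in electronic energy above the separated molecules at B3LYP-D3(BJ)/def2-SVP in the gas phase lies 6.3 kcal/mol over the calculated value.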